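Notes to self, groups first: in `C[C:7]1(C)[O:6][CH:8]=[C:1]1c1ccccc1>>C[C:7](C)=[C:1](c1ccccc1)[CH:8]=[O:6]` a phenyl ring sits on C1, two methyl groups sit on C7, and C8 carries one hydrogen.

The step drawn here, read from left to right, is a four-electron ring opening of a 2H-oxete.

The reactant is a four-membered ring, C7, O6, C8 and C1 in that order, with its double bond drawn between C8 and C1. C7 is the saturated ring carbon, and it holds no hydrogen. The product has no such ring: it is an aldehyde with C8 as the carbonyl carbon, and that carbon is attached to C1, which is now doubly bonded to C7. Across the arrow, O6-C7 breaks. O6-C8 rises to a double bond, which gives the carbonyl group. C1-C7 rises to a double bond. C8-C1 drops to a single bond.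

All barriers rest on electronic energies from B3LYP-D3(BJ)/def2-SVP; nothing was optimised in a solvent model: the gas-phase geometries are kept, and the energy in such a model is computed on them as they are; every barrier is taken from the reactant at its lowest located minimum. The barrier of this step is 24.5 kcal/mol in the gas phase, 23.5 kcal/mol in a conductor-like polarizable continuum model of toluene, and the shift is -1.0 kcal/mol. In the class as counted, 318 steps, the median of the shifts is -0.9 kcal/mol, and -1.3 kcal/mol to -0.4 kcal/mol is the span of eight in ten; this step belongs to those counted and lies within that span. As for a further step of this class, its barrier in the gas phase less 0.9 kcal/mol stands for the one in the conductor-like model of toluene, in most cases within 0.5 kcal/mol (so far does the span reach from its median); the margin takes up the spread of the shift: how near a continuum model comes to a real solvent is another matter; the margin of this class is larger than half of its median shift (0.5 kcal/mol against 0.9 kcal/mol): in eight of ten counted steps the barrier shifts the same way, by -1.3 kcal/mol at one end and -0.4 kcal/mol at the other. On the present step 24.5 kcal/mol less 0.9 kcal/mol comes out at 23.6 kcal/mol; the calculation in the conductor-like model of toluene gives 23.5 kcal/mol, so that 0.1 kcal/mol lies between the two, inside the margin; had nothing been taken off, 1.0 kcal/mol would lie between the two.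

How often such an estimate holds was counted on some computed cases of the class; for further cases it may hold less often.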